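A: The forecaster could see the structures, the bonds that change, the level and the medium. It could see no number of the calculation. The reaction as drawn is `O=C1C(=Cc2cc(Br)[c:6](cc2)[O-:5])C(OC(c2ccccc2)O1)=O.[CH3:3][Br:7]>>c1cccc(c1)C1OC(=O)C(C(=O)O1)=Cc1cc([c:6](cc1)[O:5][CH3:3])Br.[Br-:7]`.

B: What can anyone read off that drawing?

A: O5 carries the formal negative charge of the substrate and sits on the ring carbon C6. In bromomethane, C3 is bonded to Br7. O5-C3 forms and C3-Br7 breaks.

A: In kind, the step is a displacement of halide from an alkyl halide by an aryloxide.

B: What did the forecaster make of the oxygen?

A: The forecaster reasoned that O5 was a weak nucleophile for an aryl oxide. It thought that the charge was spread through the ring into the conjugated dicarbonyl unit. The forecaster assumed that the bromine beside O5 withdrew further charge. The forecaster argued that pulling this charge back onto O5 would cost energy.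

B: And on the bromomethane side?

A: The forecaster judged that the small methyl centre and the good leaving group would work the other way. It expected only a modest driving force for the step. The forecaster concluded that the barrier should be raised by the cost of recalling the charge.

B: What about the lengths?

A: The forecaster reasoned that a weak driving force would give a somewhat later transition state than a strong nucleophile. C3-Br7 should be stretched at the transition state, and O5-C3 should stay above its final length.

B: Now the calculation, and the energy first.

A: The source of energies and structures is a neural network potential, OrbMol v2. Gas-phase electronic energy is meant, measured from the two partners' complex, unless said otherwise. For this displacement the calculation gives a 19.1 kcal/mol barrier. The blind forecast of 19.0 kcal/mol for the barrier lies 0.1 kcal/mol under the calculated value. The barrier is that of a single starting conformer.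

B: What does the saddle point look like?

A: The atoms O5, C3 and Br7 form an angle O5-C3-Br7 of 178° in the transition state. The charges and the Wiberg bond orders come from GFN2-xTB. The calculation assigns a bond order of 0.36 for O5-C3 at the saddle and a bond order of 0.54 for C3-Br7, beside a bond order of 1.43 for C6-O5.

B: And the two partners?

A: The substrate has given up charge at the transition state, and the bromomethane has taken up charge at the saddle point.

B: Then the bond to bromine.

A: The optimised structures have a C3-Br7 separation of 1.95 Å at the reactant end and C3-Br7 at 2.44 Å in the transition state. The forecast of 2.40 Å for C3-Br7 is 0.04 Å shorter than the calculated value.

B: And the bond to oxygen?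

A: On that side the geometries give an O5-C3 separation of 1.43 Å at the path's end and O5-C3 at 1.93 Å at the transition state. The forecast of 1.97 Å for O5-C3 is 0.04 Å longer than the calculated value. The potential imitates ωB97M-V with def2-TZVPD.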